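Let us put the two reactants side by side on the board: `C=C[N+:8](C)([O-:2])[C:5](C)(C)C` and `C[C:5](C)(C)[N+:8](C)(N)[O-:2]`. In both, N8 carries a formal positive charge and four neighbours: the oxide oxygen O2, the quaternary carbon C5 of a tert-butyl group, a methyl group, and one further group. That further group is the only thing we vary, a vinyl group in one member and an amino group in the other. It sits directly on N8, an atom that gives up a bond, and one bond away from both O2 and C5.

What has to happen can be read off the products, `C=C[N:8](C)[O:2][C:5](C)(C)C` and `C[C:5](C)(C)[O:2][N:8](C)N`. The bond C5-N8 breaks and the bond C5-O2 forms, while N8 and O2 remain bonded on both sides. Written out for the vinyl member, the whole step is `C=C[N+:8](C)([O-:2])[C:5](C)(C)C>>C=C[N:8](C)[O:2][C:5](C)(C)C`.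

Before any number goes up, we note what a forecaster who saw only the structures made of this. The forecaster pictured a transition state in which C5 would look like a tertiary alkyl radical and the nitrogen-oxygen fragment like a nitroxide radical. The forecaster reasoned that the barrier would depend on how well the group on N8 stabilises that fragment, measured against a reactant whose N8 has no orbital to offer. The vinyl group was expected to mix its pi system with the half-filled orbital and spread spin onto the terminal alkene carbon, which would help the transition state alone. The amino lone pair was expected to give a three-electron interaction, which the forecaster judged weaker and partly offset by lone-pair repulsion. The forecaster therefore expected the vinyl member to have the lower barrier, by a margin it thought would be modest.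

Now we need energies, and a convention for them: what follows is electronic energy at B3LYP-D3/TZVP in the gas phase wherever nothing else is named, with each barrier counted from the reactant as the data set optimised it on its own. The energies are the RGD1 data set's own, at B3LYP-D3/TZVP; the set assigned each saddle point to its reaction with a trained classifier and reports no path followed from any of them at a DFT level; bond orders and charges are ours, at B3LYP-D3(BJ)/def2-SVP on the data set's geometries. On which member lies below the other, the blind forecast that the vinyl member would have the lower barrier holds: the barrier in electronic energy at B3LYP-D3/TZVP in the gas phase (above the reactant as the data set optimised it on its own) for the amino member, 54.4 kcal/mol, is higher than that for the vinyl member, 43.4 kcal/mol. For the size of the separation, the blind forecast of 2.0 kcal/mol for the gap by which the vinyl member would lie below the other, both barriers taken in electronic energy at B3LYP-D3/TZVP in the gas phase (above the reactant as the data set optimised it on its own), came out 9.0 kcal/mol too small. Stated directly from the calculation, the barrier in electronic energy at B3LYP-D3/TZVP in the gas phase (above the reactant as the data set optimised it on its own) of the amino member lies 11.0 kcal/mol above that of the vinyl member.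

Next we look at the two saddle points. For the words we use about them, the bond orders are of Wiberg's kind, in the IAO basis and the charges are IAO charges, at B3LYP-D3(BJ)/def2-SVP on the data set's geometries. The varied group stands on N8. The bond we ask about at once is C5-N8: C5-N8 at the transition state of the amino member, 2.07 Å, is shorter than that bond at the transition state of the vinyl member, 2.15 Å. Within each member we then set the two changing bonds against each other: C5-N8 is further along than C5-O2 at the transition state of the vinyl member, and C5-N8 is further along than C5-O2 at the transition state of the amino member. As to where the saddle points stand, the transition state is central in both members.

Charges come next. On the substituted atom itself, the charge on N8 at the transition state of the vinyl member, 0.04 e, is more negative than that at the transition state of the amino member, 0.08 e. For the other two reacting atoms, the two members are about the same in the charge on C5 and the charge on O2, all at the transition state.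

On the product side of the board, the reaction energy in electronic energy at B3LYP-D3/TZVP in the gas phase (between the molecules of the two sides, each as the data set optimised it on its own) for the amino member, -16.2 kcal/mol, is higher than that for the vinyl member, -23.0 kcal/mol.

That leaves the forming bond. How long is C5-O2 at the two transition states, and how does it go with the barrier? In this pair the lower barrier in electronic energy at B3LYP-D3/TZVP in the gas phase goes with the longer C5-O2 distance at the transition state.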